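`[c:4]1(-[c:7]2[cH:8]ccc[c:3]2[CH2:9]C)[cH:1]ccc2n(c([cH:10][c:2]12)C(=O)NC[C@@H](C(=O)O)N)C`

I start with the rings. There is a benzene ring and an indole, and a single bond, C7-C4, joins them. The benzene ring carries an ethyl group. The indole carries a methyl group on its nitrogen, and its five-membered ring carries an amide chain that ends in an amino acid. Here is the drawing: `[c:4]1(-[c:7]2[cH:8]ccc[c:3]2[CH2:9]C)[cH:1]ccc2n(c([cH:10][c:2]12)C(=O)NC[C@@H](C(=O)O)N)C`. No bond forms or breaks: this is a biaryl-type turn through the plane. I follow a single turn about C7-C4. The neural network potential OrbMol v2 provided the energies and geometries. Now I look at the neighbours of that bond. Next to the axis, C8 bears a hydrogen, C3 bears a methylene carbon, C1 bears a hydrogen and C2 belongs to a fused ring. Going through the plane brings C3 past C1 and C8 past C2. A second flat form, C3 beside C2, was left out.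

The forecaster took this passage for the gentler of the two, with the ethyl group kept away from the peri side. It pictured the ethyl on C3 sliding past H1 like the ortho group of a singly substituted biphenyl, with its methyl turned out of the plane and H9 or its partner aimed at H1. It judged the contact of H8 with H10 softer than in a naphthalene, as the five-membered ring splays H10 away, yet still a small extra cost over a plain ortho hydrogen. It allowed for the rings and the bond bending to relieve the clash, and for some conjugation regained in the flat form. It set the amide and amino acid tail aside as too remote to play a part. For the start, it reasoned that one ortho substituent plus the peri hydrogen held the rings far from coplanar, though not quite perpendicular.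

Now I open the calculation. The potential was fitted to ωB97M-V/def2-TZVPD. I take the energies first. Counting starts at the starting minimum, with gas-phase electronic energy, where nothing else is named. The path crosses a saddle point 15.8 kcal/mol above the start in electronic energy and carries a free energy barrier of 17.9 kcal/mol at 298 K (low modes treated after Grimme). The path was traced from a single starting conformer. I hold that against the forecast. For the barrier in electronic energy the guess stood at 9.5 kcal/mol, 6.3 kcal/mol too low. Next I compare the two ends of the path. The end minus the start is 0.1 kcal/mol in electronic energy, too little to call one the lower. In free energy at 298 K, end minus start is -0.7 kcal/mol.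

Then I go to the atoms at the crossing. At the saddle point, where C3 meets C1, H9···H1 is down to 1.75 Å. Where C8 passes C2, H8···H10 closes to 1.68 Å at the transition state. I check the torsion on the far side of the bond. At the saddle point the torsion C3-C7-C4-C2 comes to 179°. I read the moving bond and its angle as well. C7-C4 measures 1.51 Å at the transition state, against 1.49 Å in the first minimum and 1.49 Å in the second minimum. At the transition state the angle C7-C4-C2 comes to 124°; it is 121° in the first minimum and 120° in the second minimum. Last, I follow the turn along the whole path. At the saddle point the twist about C7-C4 comes to 1°; it is about 70° in the first minimum and about 70° in the second minimum. For the twist at the start the forecast came to 68°, about 2° too narrow.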